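On seeing the two structures, the forecaster thought of the three-atom unit of one molecule adding across the triple bond of the other in a single pass. As drawn, partner A is `O=[N+]([O-])c1ccc([C:5]#[N+:6][O-:4])cc1`, which bears O4, C5 and N6, and partner B is `COC(=O)[C:7]#[C:1]C(F)(F)F`, which bears C1 and C7. The whole change reads `O=[N+]([O-])c1ccc([C:5]#[N+:6][O-:4])cc1.COC(=O)[C:7]#[C:1]C(F)(F)F>>COC(=O)[c:7]1[c:5](-c2ccc([N+](=O)[O-])cc2)[n:6][o:4][c:1]1C(F)(F)F`. Two bonds form, C5-C7 and O4-C1, and the product `COC(=O)[c:7]1[c:5](-c2ccc([N+](=O)[O-])cc2)[n:6][o:4][c:1]1C(F)(F)F` carries a new ring of five atoms with the ester group on C7 and the trifluoromethyl group on C1.

The forecaster mistook C5 for the nucleophilic end of its molecule; in a nitrile oxide that end is the oxygen. It reasoned that the carbonyl of the ester should pull density from C7 (probably a mistake, as an ester draws π density mainly from the far carbon, C1), and that the trifluoromethyl group should leave C1 as the natural partner for the oxygen. From that supposed polarity the forecaster expected the carbon-carbon contact to be the shorter of the two at the saddle point, and the carbon-oxygen contact the longer. For the barrier, the forecaster argued that the two groups on the alkyne should make it a willing partner, while the nitro group should take back part of that help. It also expected a cost in entropy for joining two molecules into one, which should push the free-energy barrier above the electronic one. The forecaster judged that a ring of this kind would form with a strong release of energy, so the saddle point should come early, with both new bonds still long.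

Now to what the calculation has for the geometry. The optimised saddle point, where the reacting atoms make a ring of five, has C5-C7 measuring 2.28 Å at the transition state. On this carbon-carbon distance, the forecast of 2.18 Å for C5-C7 is 0.10 Å shorter than the calculated value and counts as a hit. The other new contact appears as O4-C1 measuring 2.16 Å. The forecast of 2.42 Å for O4-C1 is 0.26 Å longer than the calculated value. The guess that the carbon-carbon contact would be the shorter one does not hold. For scale, the finished ring has C5-C7 measuring 1.44 Å at the product end of the path and O4-C1 measuring 1.33 Å.

Distances are one way of asking how far the bonds have come; bond orders are another. A word on definitions: the charges are IAO charges and the bond orders are of Wiberg's kind, in the IAO basis, at B3LYP-D3(BJ)/def2-SVP. By that count, the bond order of C5-C7 at the transition state, 0.23, and that of O4-C1, 0.25, are about the same. The calculation also reports that on average the two forming bonds stand at 20% of their change in bond order at the transition state. Regarding the place of the saddle point on the path, the blind forecast that the transition state would be early holds: this is an early transition state.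

What does it cost to reach this geometry? The convention comes before any energy: unless something else is named, an energy here is a free energy (low modes after Grimme, 1 M) at ωB97M-V/def2-TZVP on geometries from B3LYP-D3(BJ)/def2-SVP in the gas phase, and a barrier is counted from the separated molecules. Splitting the electronic climb between the two molecules, the electronic distortion energy of partner B at B3LYP-D3(BJ)/def2-SVP in the gas phase, 7.0 kcal/mol, is smaller than that of partner A, 16.9 kcal/mol. Against that cost stands an electronic interaction energy of -19.0 kcal/mol between the two distorted partners at the transition state at B3LYP-D3(BJ)/def2-SVP in the gas phase. What remains is a barrier of 5.0 kcal/mol in electronic energy above the separated molecules at B3LYP-D3(BJ)/def2-SVP in the gas phase. The ring formation itself comes with a reaction energy in free energy (low modes after Grimme, 1 M) between the separate, relaxed molecules of the two sides at ωB97M-V/def2-TZVP//B3LYP-D3(BJ)/def2-SVP in the gas phase that comes to -70.3 kcal/mol. With the thermal terms included, the computed result is a barrier of 21.2 kcal/mol in free energy (low modes after Grimme, 1 M) above the separated molecules at ωB97M-V/def2-TZVP//B3LYP-D3(BJ)/def2-SVP in the gas phase. As to that height, the blind forecast of 23.0 kcal/mol for the barrier in free energy (low modes after Grimme, 1 M) above the separated molecules at ωB97M-V/def2-TZVP//B3LYP-D3(BJ)/def2-SVP in the gas phase lies 1.8 kcal/mol over the calculated value and counts as a hit.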